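`N#C[c:4]1[cH:7][cH:3]o[cH:6]1.C[N:9]=[O:2]>>C[N:9]1[C@@H:6]2O[C@@H:3]([CH:7]=[C:4]2C#N)[O:2]1` A furan ring bearing a cyano group meets a nitroso compound whose nitrogen carries a methyl group, and the product is a bicycle with an oxygen bridge. Two bonds form as drawn, C6-N9 and C3-O2; the reacting atoms close a ring of six atoms in an endo arrangement. Where the path begins, the two partners lie side by side in one complex.

Bond by bond, the Wiberg order (IAO basis, at B3LYP-D3(BJ)/def2-SVP) at the reactant end of the path, then at the transition state, then at the product end: C6-N9 0.02, 0.78, 0.95; C3-O2 0.01, 0.39, 0.91; C4-C7 1.20, 1.44, 1.74; C6-C4 1.51, 1.03, 0.94; C7-C3 1.65, 1.31, 0.98; N9-O2 1.90, 1.27, 0.95. C6 is the furan carbon between the ring oxygen and the cyano-bearing carbon, C3 is the carbon on the other side of the ring oxygen, and among the bonds that form or break the one furthest along at the transition state is C6-N9, which forms, at 82% of its change in bond order; the one least far along is C3-O2, which forms, at 42%. The synchronicity at the transition state is 0.68: it is counted only over the bonds that form or break (C6-N9 and C3-O2), not over those that only change their order, and 1 would mean that all of them have gone through the same share of their change in bond order.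

Atom by atom, the IAO charge, at B3LYP-D3(BJ)/def2-SVP, in e at the reactant end of the path, the transition state, the product end: C6 0.07, 0.16, 0.17; C4 -0.11, -0.10, -0.08; C7 -0.19, -0.16, -0.13; C3 0.04, 0.16, 0.26; N9 0.08, 0.03, -0.08; O2 -0.24, -0.36, -0.32. O2 is the terminal oxygen of the nitroso group, bonded only to N9 in the drawn reactant, and on the way to the transition state O2 has become more negative by 0.12 e: the largest such shift among the labelled atoms. C3, the furan carbon that this oxygen meets, has the ring oxygen and C7 as its ring neighbours, and the largest shift toward positive charge among the labelled atoms on the way to the transition state is C3's: 0.12 e. Reactant end of the path, transition state, product end: in that order, the sum of the Wiberg orders of the changing bonds that end at one atom: O2 (C3-O2 and N9-O2): 1.91, 1.66, 1.86, the transition state's the lowest of the three; C3 (C3-O2 and C7-C3): 1.66, 1.70, 1.89, the transition state's neither the lowest nor the highest of the three by as much as 0.10. For the union of the furan and the nitroso group the calculation gives an 18.6 kcal/mol barrier in electronic energy above the separated molecules at ωB97M-V/def2-TZVP//B3LYP-D3(BJ)/def2-SVP in the gas phase.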